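`CC(=O)[C:6]([C:5](C)=[O:8])=[C:10]=[O:4].FC(F)(F)[CH:3]=[O:9]`

One group separates the two reactions: C3, the carbonyl carbon of the aldehyde partner, carries a trifluoromethyl group in one member and a hydrogen in the other. The trifluoromethyl reaction is drawn `CC(=O)[C:6]([C:5](C)=[O:8])=[C:10]=[O:4].FC(F)(F)[CH:3]=[O:9]>>CC(=O)[C:6]1=[C:5](C)[O:8][C@H:3](C(F)(F)F)[O:9][C:10]1=[O:4]`, and the hydrogen reaction `CC(=O)[C:6]([C:5](C)=[O:8])=[C:10]=[O:4].[CH2:3]=[O:9]>>CC(=O)[C:6]1=[C:5](C)[O:8][CH2:3][O:9][C:10]1=[O:4]`. The partner `CC(=O)C(=C=O)C(C)=O` is common to both.

The changed group sits directly on a reacting atom. C3 gains the new bond O8-C3, and its neighbour O9 gains the new bond C10-O9, and a ring closes. As drawn, O8-C5, C3-O9 and C6-C10 each drop to a single bond, and C5-C6 rises to a double bond. How high is the barrier in each member? How far has each new bond come at the transition state, how evenly do the two change, and where does the step end?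

The barrier comes first. Barriers are counted from the separated molecules; unless something else is named they are given in electronic energy, in the gas phase, at ωB97M-V/def2-TZVP//B3LYP-D3(BJ)/def2-SVP. In the calculation, going from the hydrogen member to the trifluoromethyl member lowers the barrier in electronic energy above the separated molecules at ωB97M-V/def2-TZVP//B3LYP-D3(BJ)/def2-SVP in the gas phase by 1.7 kcal/mol, from 5.4 kcal/mol to 3.7 kcal/mol.

Now to the two saddle points. Bond orders are Wiberg bond orders in the IAO basis, at B3LYP-D3(BJ)/def2-SVP. As for their place on the path, the transition state is early in both members.

The group stands on C3. The next bond to ask about is O8-C3, the new bond at that carbon. For this bond, the share of its change in bond order that O8-C3 has made at the transition state of the hydrogen member, 21%, is smaller than that at the transition state of the trifluoromethyl member, 28%.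

What of C10-O9, the new bond at the other end of the aldehyde partner, and of the mean over the two? Here the two members are about the same in the mean share of their change in bond order that the two forming bonds have made and the share of its change in bond order that C10-O9 has made, all at the transition state.

How do the two new bonds stand to each other within a member? In the computed structures, O8-C3 and C10-O9 are about equally far along at the transition state of the hydrogen member. Set side by side, the synchronicity at the transition state of the hydrogen member, 1.00, is larger than that at the transition state of the trifluoromethyl member, 0.81.

Where does the step end? Both paths close the ring, and the reaction energy in electronic energy between the separate, relaxed molecules of the two sides at ωB97M-V/def2-TZVP//B3LYP-D3(BJ)/def2-SVP in the gas phase for the trifluoromethyl member, -31.0 kcal/mol, is higher than that for the hydrogen member, -33.7 kcal/mol.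

How do the two barriers compare at the level of the geometries? There, the barrier in electronic energy above the separated molecules at B3LYP-D3(BJ)/def2-SVP in the gas phase for the hydrogen member, 0.3 kcal/mol, is higher than that for the trifluoromethyl member, -2.5 kcal/mol.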